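`C/[N:7]=[C:3](/C)[C:8](=O)[OH:9]`

Two things have to happen to the bonds here: O9-N7 forms and C8-O9 breaks. In the starting acid `C/[N:7]=[C:3](/C)[C:8](=O)[OH:9]` the hydroxyl oxygen O9 sits on the carboxyl carbon C8, C8 is joined to C3, and C3 carries the imine nitrogen N7. In the product `C[N:7]([OH:9])[C:3](C)=[C:8]=O` the whole hydroxyl group has moved over to N7. As the drawings go, C3-N7 drops to a single bond, and C8-C3 rises to a double bond, which leaves C8 as the middle carbon of a ketene unit. The hydrogen stays on O9 throughout; it is the oxygen that changes partners.

The atoms involved are O9, C8, C3 and N7, and at the saddle point the reacting atoms form a ring of four atoms. The saddle point and the minima on both sides of it were optimised at B3LYP-D3(BJ)/def2-SVP, and the other levels are single points on those structures.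

What does a bench chemist want to learn from this? How high is the barrier for handing a hydroxyl group across such a ring? How does the value read when the same structures are evaluated at each of the other levels? And where does the product lie against the acid?

A word on bookkeeping comes before any energy: barriers are counted from the minimum at the reactant end of the path; unless something else is named they are given in electronic energy, in the gas phase, at B3LYP-D3(BJ)/def2-SVP.

On the barrier, with the saddle point and the minima on both sides kept as optimised at B3LYP-D3(BJ)/def2-SVP, the barrier in electronic energy above the minimum at the reactant end of the path in the gas phase comes to 90.4 kcal/mol at B3LYP-D3(BJ)/def2-SVP, 90.3 kcal/mol at B3LYP/def2-SVP and 95.1 kcal/mol at ωB97M-V/def2-TZVP.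

The reaction energies are a separate matter. At the level of the geometry the calculation gives a reaction energy of 59.4 kcal/mol in electronic energy between the minima at the two ends of the path at B3LYP-D3(BJ)/def2-SVP in the gas phase. With the dispersion term left out, the product end comes with a reaction energy of 59.1 kcal/mol in electronic energy between the minima at the two ends of the path at B3LYP/def2-SVP//B3LYP-D3(BJ)/def2-SVP in the gas phase. The third level yields a reaction energy of 59.1 kcal/mol in electronic energy between the minima at the two ends of the path at ωB97M-V/def2-TZVP//B3LYP-D3(BJ)/def2-SVP in the gas phase.

Now the shifts against the level of the geometry, in the same order. For the dispersion term, at B3LYP-D3(BJ)/def2-SVP, in electronic energy, the D3(BJ) dispersion term moves the barrier, counted from the minimum at the reactant end of the path, by 0.0 kcal/mol, which counts as about the same. For the remaining level, set against B3LYP-D3(BJ)/def2-SVP, ωB97M-V/def2-TZVP//B3LYP-D3(BJ)/def2-SVP raises the barrier, counted from the minimum at the reactant end of the path, by 4.7 kcal/mol, both in electronic energy in the gas phase.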